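Look at the drawing with me, `C[C:5](C)(C[C:3](=O)[OH:2])[CH:1]=O>>C[C:5]1(C)C[C:3]1=O.O=[CH:1][OH:2]`: one molecule that carries both an aldehyde and a carboxylic acid, with the aldehyde carbon C1 bonded to the quaternary carbon C5, which also bears two methyl groups and a methylene group that joins it to the acid carbon C3, and C3 bears the hydroxyl oxygen O2 and a carbonyl oxygen. A class here gathers steps in which the same bonds change; in this step a carbon-carbon bond forms, a carbon-oxygen bond forms, a carbon-carbon bond breaks and a carbon-oxygen bond breaks; its fellow members are steps that start from one molecule, from two public data sets, recomputed here. For the class it counts which bonds change and which of them share an atom, nothing else in the molecule; no member has more than 10 non-hydrogen atoms. What happens between the labelled atoms? C5-C1 breaks, which parts the aldehyde carbon from the quaternary carbon. C3-O2 breaks, which parts the acid carbon from its hydroxyl oxygen. Where do these atoms find new partners? C1-O2 forms, and C5-C3 forms. Which atoms make up the ring at the saddle point? C1, O2, C3 and C5, four atoms. And what is new in the products? The new bond C5-C3 closes a three-membered ring with the methylene carbon, giving a cyclopropanone in which C3 now bears two ring bonds and its carbonyl oxygen. C1 now bears O2 beside its hydrogen and its carbonyl oxygen, and that second product is formic acid. Both barriers are electronic energies in the gas phase, counted from the minimum at the reactant end of the path, on geometries from B3LYP-D3(BJ)/def2-SVP. 94.5 kcal/mol at M06-2X/def2-TZVP, 94.9 kcal/mol at ωB97M-V/def2-TZVP: this step's barrier moves by +0.4 kcal/mol between the two. Its class, 95 steps computed alike, has a median of -1.0 kcal/mol for that change, with eight of ten from -2.8 kcal/mol to -0.1 kcal/mol: this step lies over the upper end of that span. The class moves by -1.0 kcal/mol in the median, by less than its allowance; on a single step the median may help or not; for a next step computed alike expect the barrier at ωB97M-V/def2-TZVP within 1.8 kcal/mol of its barrier at M06-2X/def2-TZVP plus the class's median: eight of ten or more of the counted steps lay inside. If nothing is added, this step's barrier at M06-2X/def2-TZVP is 0.4 kcal/mol off the one at ωB97M-V/def2-TZVP; with the median added the sum reads 93.5 kcal/mol and misses by 1.4 kcal/mol: within the allowance; on this step the median added makes the miss larger, not smaller; the allowance is the greater distance from the median to an end of the span, so a step past the end nearer the median may still lie within it. This step is one of the 95 steps counted.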